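`c1cc(CN/C(Nc2ccncc2)=N\C#N)ccc1[S:5]([CH:6]1[CH2:1][CH2:3][CH2:2][CH2:4][CH2:7]1)(=O)=O`

Sitting directly on the ring is a sulfonyl group: S5 carries its oxygens and joins C6 to a benzene ring. At the opposite position of that benzene ring, a methylene leads to a nitrogen of a cyanoguanidine, and the central carbon of this group also holds a nitrogen bearing the nitrile and a nitrogen bearing a pyridine ring. Here is the whole molecule: `c1cc(CN/C(Nc2ccncc2)=N\C#N)ccc1[S:5]([CH:6]1[CH2:1][CH2:3][CH2:2][CH2:4][CH2:7]1)(=O)=O`. The motion is a cyclohexane ring leaving its chair. The atoms that fold run C6-C7-C4-C2-C3-C1, with C1 bonded back to C6. C6 is the only ring carbon with a substituent, holding S5 and a hydrogen, while C7, C4, C2, C3 and C1 are plain methylenes. Everything past S5 is an arm hanging off C6, and in these notes I follow it only as the group that S5 brings along. Behind energies and geometries stands OrbMol v2 (a neural network potential). The drawing leaves a few things open. Which way does S5 point in the starting chair? Where does the ring land once it goes? How does the puckering change along the way? What does the trip cost, and where does it end on the energy scale?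

Start with the stance: the chair is the one in which S5 on C6 is axial. A chair with an axial group need not be the lower of the ring's two chairs. The ring begins as a chair and ends as a twist-boat. The total pucker of the ring is 0.53 Å in the chair, 0.59 Å at the top and 0.78 Å in the twist-boat.

Now for the energies, beginning with where they come from. The potential stands in for ωB97M-V in def2-TZVPD. One bookkeeping note goes in before any figures. Barriers count from the first minimum, in gas-phase electronic energy. Getting out of the chair costs the ring a climb of 7.7 kcal/mol to the saddle point. The path started from one starting conformer. Counted from the start, the final form is 2.0 kcal/mol higher. My notes for the twist-boat list 5.7 kcal/mol for the reverse step. That closes this walk, with one limit on its scope to write down. Other ways out of this chair, and the other chair, were not computed.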